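In `C[c:11]1[n:4][cH:2][cH:7][n:6][n:3]1.COB(OC)[CH:10]=[CH2:8]>>COB(OC)[C@@H:10]1[C@@:11]2(C)[N:4]=[CH:2][C@H:7]([N:6]=[N:3]2)[CH2:8]1`, a methyl group sits on C11, which lies between N3 and N4 in the six-membered ring of `C[c:11]1[n:4][cH:2][cH:7][n:6][n:3]1`. C7 carries only hydrogen and is bonded to N6 and C2. In `[CH2:8]=[CH:10]B(OC)OC`, C10 bears the boron atom with its two methoxy groups, and C8 is the terminal methylene end. The drawn product holds two new bonds, C11-C10 and C7-C8.

As drawn, from left to right, this step is a Diels-Alder reaction of an azine with an alkene.

From these structures one would expect the ring to act as an electron-poor four-atom component, with its low empty orbital meeting the filled orbital of the alkene. The forecaster reasoned that the boron group would activate the alkene only weakly. The methyl group on C11 was thought to push the barrier up. The forecaster expected the disruption of the delocalized ring to add to the cost of forming two carbon-carbon bonds. The forecaster reasoned that these two new sigma bonds would outweigh the net loss of two pi bonds and the weak stabilization of the ring. It expected a clearly downhill but undramatic reaction.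

The level is ωB97M-V/def2-TZVP//B3LYP-D3(BJ)/def2-SVP in the gas phase and the energies are given in electronic energy, unless something else is named; a barrier is counted from the separated molecules. The saddle point lies at a barrier of 17.5 kcal/mol in electronic energy above the separated molecules at ωB97M-V/def2-TZVP//B3LYP-D3(BJ)/def2-SVP in the gas phase. As for this height, the blind forecast of 27.0 kcal/mol for the barrier in electronic energy above the separated molecules at ωB97M-V/def2-TZVP//B3LYP-D3(BJ)/def2-SVP in the gas phase was 9.5 kcal/mol too high.

Next comes a barrier of 19.5 kcal/mol in electronic energy with zero-point energy above the separated molecules at ωB97M-V/def2-TZVP//B3LYP-D3(BJ)/def2-SVP in the gas phase. The enthalpy of activation is the enthalpy difference between the transition state and the reactants, which includes zero-point energy, thermal energy and the pressure-volume term. The calculation gives a barrier of 18.4 kcal/mol in enthalpy above the separated molecules at ωB97M-V/def2-TZVP//B3LYP-D3(BJ)/def2-SVP in the gas phase. Then comes a barrier of 34.4 kcal/mol in free energy (harmonic, 1 atm) above the separated molecules at ωB97M-V/def2-TZVP//B3LYP-D3(BJ)/def2-SVP in the gas phase. Treating the low modes by Grimme's approach yields a barrier of 34.4 kcal/mol in free energy (low modes after Grimme, 1 atm) above the separated molecules at ωB97M-V/def2-TZVP//B3LYP-D3(BJ)/def2-SVP in the gas phase. The change of standard state leads to a barrier of 32.5 kcal/mol in free energy (low modes after Grimme, 1 M) above the separated molecules at ωB97M-V/def2-TZVP//B3LYP-D3(BJ)/def2-SVP in the gas phase.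

The path closes with a reaction energy of -10.3 kcal/mol in electronic energy between the minima at the two ends of the path at ωB97M-V/def2-TZVP//B3LYP-D3(BJ)/def2-SVP in the gas phase. A second figure is a reaction energy of -3.9 kcal/mol in electronic energy between the minima at the two ends of the path at B3LYP-D3(BJ)/def2-SVP in the gas phase. The separated molecules have a reaction energy of -16.8 kcal/mol in electronic energy between the separate, relaxed molecules of the two sides at ωB97M-V/def2-TZVP//B3LYP-D3(BJ)/def2-SVP in the gas phase. The blind forecast of -17.0 kcal/mol for the reaction energy in electronic energy between the separate, relaxed molecules of the two sides at ωB97M-V/def2-TZVP//B3LYP-D3(BJ)/def2-SVP in the gas phase was 0.2 kcal/mol too low, which counts as a hit.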